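What happens to the atoms when this chlorinated pyrone meets this cyclopropyl alkyne?

Start with what the drawing places at each labelled atom: `O=c1o[cH:3][cH:7][cH:8][c:5]1Cl.C1CC1[C:6]#[CH:4]>>O=C1O[C@H:3]2[CH:7]=[CH:8][C@:5]1(Cl)[C:6](C1CC1)=[CH:4]2`. As drawn, from left to right, this step is a Diels-Alder reaction of a 2-pyrone with an alkyne.

The pyrone `O=c1o[cH:3][cH:7][cH:8][c:5]1Cl` is a six-membered ring of five carbons and one oxygen, with a carbonyl group on the carbon beside that oxygen. C3 stands on the other side of the ring oxygen and carries a hydrogen. C5 carries the chlorine and is bonded to the carbonyl carbon. C7 and C8 link C3 to C5, each with its hydrogen. The alkyne `[CH:4]#[C:6]C1CC1` has a hydrogen on its end carbon C4 and a cyclopropyl group on C6.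

The product `O=C1O[C@H:3]2[CH:7]=[CH:8][C@:5]1(Cl)[C:6](C1CC1)=[CH:4]2` holds all the atoms of both molecules. Two bonds form: C5-C6 and C3-C4. No bond breaks outright. C5-C8 drops to a single bond, C7-C3 drops to a single bond, and C8-C7 rises to a double bond. The triple bond C6-C4 drops to a double bond. C5 now carries the chlorine, the carbonyl carbon, C8 and C6. C3 carries its hydrogen, the ring oxygen, C7 and C4. Three links of two atoms each join C3 to C5: the oxygen with the carbonyl carbon, C7 with C8, and C4 with C6.

A reaction energy is the difference between the separate, relaxed molecules of the two sides; both levels are run on one set of geometries, from B3LYP-D3(BJ)/def2-SVP; all energies are electronic energies in the gas phase. This step's reaction energy reads -26.6 kcal/mol at B3LYP/def2-SVP and -36.5 kcal/mol at B3LYP-D3(BJ)/def2-SVP: a shift of -9.9 kcal/mol. Over 389 counted steps of this class, the median shift is -9.0 kcal/mol, with eight of ten between -10.6 kcal/mol and -7.8 kcal/mol; among those counted, this step lies inside that span. As to a further step of the class, take 9.0 kcal/mol off the value at B3LYP/def2-SVP, and the result estimates its reaction energy at B3LYP-D3(BJ)/def2-SVP, usually to within 1.6 kcal/mol, as far as that span reaches from the median; that margin is on the change of level alone. Worked on this step, -26.6 kcal/mol less 9.0 kcal/mol makes -35.6 kcal/mol, against -36.5 kcal/mol at B3LYP-D3(BJ)/def2-SVP; the difference, 0.9 kcal/mol, is inside the margin.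

How often such an estimate holds was counted on some computed cases of the class; for further cases it may hold less often.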